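In `CCO[C@H:5](C)[CH2:6][O:8][CH:3]=[O:1]>>CCO[C:5](C)=[CH2:6].[O:8]=[CH:3][OH:1]`, the bond H5-O1 has to be made, and the bonds H5-C5 and C6-O8 have to be broken. As drawn, from left to right, this step is an ester pyrolysis (syn elimination of an acid from a carboxylic or carbonic ester).

What is the reactant? The reactant `CCO[C@H:5](C)[CH2:6][O:8][CH:3]=[O:1]` is a formate ester. O8 links the formyl carbon C3, which bears one hydrogen and the doubly bonded O1, to the methylene carbon C6.

What sits on the carbons of the alcohol side? C6 is bonded to C5, a stereocentre as drawn. C5 carries four different substituents: H5, a methyl group, the oxygen of an ethoxy group, and C6 with its ester oxygen. C6 bears two hydrogens as well.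

Which atoms react? H5 leaves C5 and goes to O1, the carbonyl oxygen of the formyl group, and C6 parts from O8. The methyl and ethoxy groups stay on C5, and the ethyl part of the ethoxy group stands apart from the reacting atoms. At the saddle point H5, O1, C3, O8, C6 and C5 form a ring of six atoms.

What is new in the products? Two molecules appear. The first, `[CH2:6]=[C:5](C)OCC`, is an enol ether: C5-C6 rises to a double bond, C5 now bears the methyl and ethoxy groups, and C6 bears two hydrogens. The second, `[O:8]=[CH:3][OH:1]`, is formic acid: O8-C3 rises to a double bond, C3-O1 drops to a single bond, and O1 now bears the former H5.

Geometries from B3LYP-D3(BJ)/def2-SVP; on them electronic energies in the gas phase, barriers from the reactant at its lowest located minimum. -1.3 kcal/mol: by so much this step's barrier moves from B3LYP/def2-SVP, 55.6 kcal/mol, to B3LYP-D3(BJ)/def2-SVP, 54.3 kcal/mol. That move has a median of -0.2 kcal/mol in its class (202 steps computed alike) and runs from -1.0 kcal/mol to +0.7 kcal/mol in eight of ten: this step lies under the lower end of that span. The class's median move, -0.2 kcal/mol, is small: what counts on a next step of this class computed alike is the allowance: the barrier at B3LYP/def2-SVP with the median added came within 0.9 kcal/mol of the barrier at B3LYP-D3(BJ)/def2-SVP in eight of ten or more of these steps. This step's own sum, 55.4 kcal/mol, misses its barrier at B3LYP-D3(BJ)/def2-SVP by 1.1 kcal/mol: more than the allowance; with nothing added the two barriers lie 1.3 kcal/mol apart; this step is itself among the 202 steps counted.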